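The cyanomethyl member: `C[C:3]#[N+:5][CH2-:6].C[C:1](CC#N)=[CH2:9]>>C[C:3]1=[N:5][CH2:6][C@@:1](C)(CC#N)[CH2:9]1`. The phenoxy member: `C[C:3]#[N+:5][CH2-:6].C[C:1](Oc1ccccc1)=[CH2:9]>>C[C:3]1=[N:5][CH2:6][C@:1](C)(Oc2ccccc2)[CH2:9]1`. Taken from left to right as drawn, each of the two reactions is a 1,3-dipolar cycloaddition of a nitrile ylide to an alkene.

In both members the left-hand side holds the same nitrile ylide, a chain of C3, N5 and C6 with a methyl group on C3. Its partner is an alkene whose methylene end is C9 and whose other carbon, C1, bears a methyl group and the varied group. The ylide carries a positive formal charge on N5 and a negative one on C6. The right-hand side of each member is one neutral molecule, built on a five-membered ring of C3, N5, C6, C1 and C9. Two bonds form in both reactions: C3-C9 closes one side of the ring and C6-C1 the other. C9-C1 drops to a single bond. The triple bond of the ylide is drawn as a double bond in the ring. No pair of atoms bonded on the left-hand side is parted on the right-hand side. The one changed group is a cyanomethyl group in the cyanomethyl member, joined through its methylene carbon, and a phenoxy group in the phenoxy member, joined through its oxygen. On the left-hand side it sits on C1, an alkene carbon and an atom with a new bond on the right-hand side. There C1 is the ring carbon bonded to C6 and C9, and the group sits on it still.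

The reaction energies compared come from the single level B3LYP-D3(BJ)/def2-SVP, for the gas phase; for both members the reaction energy is taken between the separate, relaxed molecules of the two sides, right-hand side less left-hand side; structures are not part of the comparison: reactants and products are those of B3LYP-D3(BJ)/def2-SVP, and so are the harmonic frequencies; reaction energies are ranked with their signs, the more negative being the lower, and not ranked at 1.0 kcal/mol or less apart; free energy is meant at 298.15 K, with each molecule as an ideal gas at 1 atm; two molecules end as one in both reactions: translation and rotation are given up for vibration, a loss of entropy that the free energy counts and the electronic energy does not. In electronic energy the reaction energy of the cyanomethyl member is -71.8 kcal/mol and that of the phenoxy member -67.7 kcal/mol: a difference of 4.1 kcal/mol, and the cyanomethyl member lies lower. For the reaction energy in free energy the calculation returns -52.0 kcal/mol for the cyanomethyl member and -47.6 kcal/mol for the phenoxy member; the two differ by 4.4 kcal/mol, with the cyanomethyl member the lower. On paper, the phenoxy member's reaction forwards and the cyanomethyl member's backwards add up to an exchange, whose energy is the phenoxy member's reaction energy less the cyanomethyl member's. Between electronic energy and free energy the shifts in reaction energy are +19.8 kcal/mol for the cyanomethyl member, +20.1 kcal/mol for the phenoxy member: the difference goes from +4.1 kcal/mol to +4.4 kcal/mol, a change of 0.3 kcal/mol. From 315 reactions of this class 328 pairs were formed and counted: signs aside, the median is 19.5 kcal/mol for a reaction energy's shift and 0.5 kcal/mol for a difference's change, and 0.9 kcal/mol bounds the change in eight pairs out of ten; ranking is possible in electronic energy for 225 pairs: in free energy the ranking comes out the same in 198, opposite in none, too close to call in 27; this pair was itself counted for the class. Given a further pair from this class, the difference in electronic energy is kept as the estimate in free energy, with 0.9 kcal/mol either way covering eight cases out of ten; of the 225 ranked pairs the ranking survives in 198; a difference changes by 0.5 kcal/mol in the median, a reaction energy on its own shifts by 19.5 kcal/mol: at least twice as much; the accuracy of the harmonic treatment is not what these counts test. This pair's own difference changes by 0.3 kcal/mol between the two settings, within the rule's 0.9 kcal/mol; the ranking is the same both times: the cyanomethyl member lies lower in electronic energy and in free energy.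

How often such an estimate holds was counted on some computed cases of the class; for further cases it may hold less often.

The electronic reaction energies are better taken from ωB97M-V/def2-TZVP, which on the same geometries gives -78.8 kcal/mol for the cyanomethyl member and -74.4 kcal/mol for the phenoxy member.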